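The forecaster thought first of which hydrogens were in play. What has to be known before anything else is the drawing itself: `[BH3-:9][NH3+:4].C[C:1](C)=[N:2]c1cc(F)cc(F)c1>>[BH2:9][NH2:4].C[CH:1](C)[NH:2]c1cc(F)cc(F)c1`. The step drawn here, read from left to right, is a transfer of two hydrogens from an amine borane to an imine. Partner A is `[BH3-:9][NH3+:4]`, which bears N4, H9, H4 and B9, and partner B is `C[C:1](C)=[N:2]c1cc(F)cc(F)c1`, which bears C1 and N2.

Reading the labels settles the bookkeeping. H9 sits on B9 and H4 sits on N4, both in partner A. The H9-C1 and H4-N2 bonds form, and the B9-H9 and H4-N4 bonds break, while C1-N2 drops to a single bond. Two methyl groups stand on C1, and a phenyl ring carrying two fluorines stands on N2.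

What can be said from these structures alone, and on what grounds? The forecaster reasoned that the hydride on boron and the proton on nitrogen would move in one coupled event. The two methyl groups should leave C1 slightly less electrophilic, and they should raise the barrier. The forecaster argued that the aryl group would polarize the carbon-nitrogen double bond and make C1 a better hydride acceptor. The forecaster concluded that the aryl group would help the hydride step and that the methyl groups would hinder it. From that balance a definite figure for the barrier was expected. Two distances at the saddle point were also guessed. The forecaster thought that a boron-hydrogen bond was weak and easily elongated, so B9-H9 should be clearly stretched. The forecaster reasoned that the new carbon-hydrogen bond was short and strong, so H9-C1 should still be long at that point. The forecaster expected the proton transfer to be less advanced than the hydride transfer. The forecaster concluded that the transition state would be central.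

The first thing to establish is the height of the saddle point, and that needs a stated convention. Energies are given in electronic energy at ωB97M-V/def2-TZVP//B3LYP-D3(BJ)/def2-SVP in the gas phase, unless something else is named, and a barrier is counted from the complex of the two partners. In the calculation, the barrier in electronic energy above the complex of the two partners in the gas phase, always with the saddle point and the minima on both sides as optimised at B3LYP-D3(BJ)/def2-SVP, comes to 19.3 kcal/mol at B3LYP-D3(BJ)/def2-SVP, 24.4 kcal/mol at B3LYP/6-31G(d), 22.0 kcal/mol at B3LYP-D3(BJ)/6-31G(d), 21.7 kcal/mol at B3LYP-D3(BJ)/def2-TZVP and 23.6 kcal/mol at ωB97M-V/def2-TZVP. The blind forecast of 24.0 kcal/mol for the barrier in electronic energy above the complex of the two partners at ωB97M-V/def2-TZVP//B3LYP-D3(BJ)/def2-SVP in the gas phase lies 0.4 kcal/mol over the calculated value and counts as a hit.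

How far apart in energy do the two ends of the path lie? Here the calculation brings a reaction energy of -22.5 kcal/mol in electronic energy between the minima at the two ends of the path at ωB97M-V/def2-TZVP//B3LYP-D3(BJ)/def2-SVP in the gas phase. Is there a resting point between those ends? The path has a single stage.

Now the distances, one hydrogen at a time. H9 starts out on boron, and the reactant side has a B9-H9 distance of 1.23 Å at the reactant end of the path. The optimised saddle point has a B9-H9 distance of 1.35 Å at the transition state. The forecast of 1.45 Å for B9-H9 is 0.10 Å longer than the calculated value and counts as a hit. What about the carbon that receives this hydrogen? The path ends with an H9-C1 distance of 1.10 Å at the product end of the path, and the saddle point carries an H9-C1 distance of 1.52 Å at the transition state. The forecast of 1.40 Å for H9-C1 is 0.12 Å shorter than the calculated value.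

The second hydrogen needs the same check. The reactant side has an H4-N4 distance of 1.04 Å at the reactant end of the path. The saddle point places H4 between its two nitrogens, with an H4-N4 distance of 1.27 Å at the transition state and an H4-N2 distance of 1.31 Å. The path closes with an H4-N2 distance of 1.01 Å at the product end of the path.

Do the frontier orbitals single out one direction for the partners? The gap from the HOMO of partner A to the LUMO of partner B at B3LYP-D3(BJ)/def2-SVP, 6.5 eV, and the gap from the HOMO of partner B to the LUMO of partner A at B3LYP-D3(BJ)/def2-SVP, 6.4 eV, are about the same. Before any charge or bond order can be quoted, its definition has to be on the table. The bond orders are of Wiberg's kind, in the IAO basis and the charges are IAO charges, at B3LYP-D3(BJ)/def2-SVP. Does charge cross between the partners at the saddle point? Partner A has given up 0.07 e of charge at the transition state, and partner B has taken up 0.07 e of charge at the transition state. Which atoms show it? The boron atom B9 has a charge of -0.35 e on B9 at the reactant end of the path, then a charge of -0.22 e on B9 at the transition state. The imine nitrogen N2 has a charge of -0.29 e on N2 at the reactant end of the path, then a charge of -0.37 e on N2 at the transition state.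

What has to be known next is how far each bond has travelled. The bond order of H9-C1 at the transition state, 0.33, is smaller than that of H4-N2, 0.42. The bond order of H4-N4 at the transition state, 0.48, is smaller than that of B9-H9, 0.59. The two bonds between heavy atoms stand with a C1-N2 bond order of 1.37 at the transition state and a B9-N4 bond order of 0.94. For the forming pair, H4-N2 has covered 41% of the way to its product bond order, and H9-C1 has covered 36% of the way to its product bond order. For the breaking pair, H4-N4 has covered 41% of the way to its product bond order, and B9-H9 has covered 39% of the way to its product bond order. The forecast that the proton transfer would be less advanced than the hydride transfer does not hold: by these bond orders the proton is slightly ahead. On average the four forming and breaking bonds stand at 39% of their change in bond order. The blind forecast that the transition state would be central does not hold: this is an early transition state.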